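Start with what is drawn: `CC/[CH:3]=[N+:9](/C)[O-:7].C[C:4](C)=[CH:1][N+](=O)[O-]>>CC[C@@H:3]1[N:9](C)[O:7][C@H:1]([N+](=O)[O-])[C:4]1(C)C`. C3 carries an ethyl group and a hydrogen and is double-bonded to N9. N9 carries a methyl group and O7, with the plus charge on N9 and the minus charge on O7. On the other molecule, C4 carries two methyl groups and is double-bonded to C1, which carries a hydrogen and the nitro group.

The step drawn here, read from left to right, is a 1,3-dipolar cycloaddition of a nitrone to an alkene. Two bonds form, C3-C4 and O7-C1, and a five-membered ring closes through C3, N9, O7, C1 and C4. In the product C4 keeps both methyl groups and C3 keeps its ethyl group, while the nitro group stays on C1, now next to O7.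

The forecaster reasoned that the nitro group would make the alkene electron-poor. It argued that donation from the nitrone should then lower the barrier. Against that, the two methyl groups on C4 should push the barrier up, since the new C3-C4 bond would build a quaternary centre. The forecaster argued that trading two pi bonds for two new single bonds in a ring should run downhill. It judged that the substituents on neighbouring ring carbons would trim that gain, and that the nitro group's lost conjugation would trim it as well.

For everything below, unless something else is named, an energy here is an electronic energy at ωB97M-V/def2-TZVP on geometries from B3LYP-D3(BJ)/def2-SVP in the gas phase and a barrier is counted from the separated molecules. On that footing the calculation has an 18.2 kcal/mol barrier at ωB97M-V/def2-TZVP//B3LYP-D3(BJ)/def2-SVP in the gas phase, in electronic energy, above the separated molecules. The blind forecast of 19.0 kcal/mol for the barrier in electronic energy above the separated molecules at ωB97M-V/def2-TZVP//B3LYP-D3(BJ)/def2-SVP in the gas phase proved 0.8 kcal/mol too high, which counts as a hit.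

That count starts from the two molecules apart. The two can also settle into a complex, and a chemist who counts from there has a 23.2 kcal/mol barrier at ωB97M-V/def2-TZVP//B3LYP-D3(BJ)/def2-SVP in the gas phase, in electronic energy, above the complex of the two partners. How far apart do the two zeros lie? Counted from the complex of the two partners the barrier in electronic energy at B3LYP-D3(BJ)/def2-SVP in the gas phase is 7.9 kcal/mol higher than counted from the separated molecules. One caution: in a basis of this size each partner borrows the other's basis functions once the two are close, which lowers the complex and the transition state by a few kcal/mol against the separated molecules (basis-set superposition).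

Now keep the geometries and change the method. On the geometries optimised at B3LYP-D3(BJ)/def2-SVP, the saddle point's and those of the minima on both sides, the barrier in electronic energy above the separated molecules in the gas phase comes to 11.4 kcal/mol at B3LYP-D3(BJ)/def2-SVP, 11.6 kcal/mol at B3LYP-D3(BJ)/6-31G(d), 13.1 kcal/mol at ωB97X-D/def2-SVP, 19.8 kcal/mol at ωB97X-D/def2-TZVP and 18.2 kcal/mol at ωB97M-V/def2-TZVP. Taking the shifts one at a time, from B3LYP-D3(BJ)/def2-SVP to B3LYP-D3(BJ)/6-31G(d)//B3LYP-D3(BJ)/def2-SVP the barrier, counted from the separated molecules, moves by 0.2 kcal/mol: the two values count as about the same; both barriers are in electronic energy in the gas phase. Next, from B3LYP-D3(BJ)/def2-SVP to ωB97X-D/def2-SVP//B3LYP-D3(BJ)/def2-SVP the barrier, counted from the separated molecules, rises by 1.7 kcal/mol; both barriers are in electronic energy in the gas phase. Last in line, from B3LYP-D3(BJ)/def2-SVP to ωB97X-D/def2-TZVP//B3LYP-D3(BJ)/def2-SVP the barrier, counted from the separated molecules, rises by 8.4 kcal/mol; both barriers are in electronic energy in the gas phase.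

Where does all this lead? The path closes on a -25.8 kcal/mol reaction energy at ωB97M-V/def2-TZVP//B3LYP-D3(BJ)/def2-SVP in the gas phase, in electronic energy, between the minima at the two ends of the path. The geometry's own method reports a -18.5 kcal/mol reaction energy at B3LYP-D3(BJ)/def2-SVP in the gas phase, in electronic energy, between the minima at the two ends of the path. The step also carries a -30.9 kcal/mol reaction energy at ωB97M-V/def2-TZVP//B3LYP-D3(BJ)/def2-SVP in the gas phase, in electronic energy, between the separate, relaxed molecules of the two sides. On this last value, the blind forecast of -22.0 kcal/mol for the reaction energy in electronic energy between the separate, relaxed molecules of the two sides at ωB97M-V/def2-TZVP//B3LYP-D3(BJ)/def2-SVP in the gas phase proved 8.9 kcal/mol too high.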